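What does this one step cost? A careful reader takes nothing on trust and begins with the drawing: `C[C@@H]1CCC[N:8](CC[C@@H](C)[C@H](C)S(=O)(=O)c2cccc3ccccc23)C1.Fc1ccc([CH2:7][Br:5])cc1>>C[C@@H]1CCC[N@+:8](CC[C@@H](C)[C@H](C)S(=O)(=O)c2cccc3ccccc23)([CH2:7]c2ccc(F)cc2)C1.[Br-:5]`

As drawn, the step is a halide displacement at carbon by a tertiary amine.

What has to change? N8-C7 forms and C7-Br5 breaks. What sits on the atoms involved? C7 is a methylene carbon that carries Br5 and a para-fluorophenyl ring. The substrate holds a six-membered ring with a methyl group on one ring carbon. N8 is a member of that ring, and its chain of four carbons, with two methyl branches, runs out to a sulfonyl group on a naphthalene ring. In the product N8 bears four carbon substituents and a formal positive charge, and Br5 stands alone as bromide.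

Three things need to be known about the transition state: the distances, the bonding those distances carry, and the direction in which charge has moved. The distances come first. The saddle point shows 2.14 Å for N8-C7 and 2.53 Å for C7-Br5 at the transition state.

A distance needs a yardstick, so what do the same atom pairs measure where each bond is whole? The calculation shows C7-Br5 at 1.96 Å at the reactant end, and N8-C7 at 1.53 Å in the path's last minimum.

How much bonding do the saddle-point distances carry? For that question, charges and Wiberg bond orders come from GFN2-xTB. The transition state has a bond order of 0.27 for N8-C7 in the transition structure and a bond order of 0.51 for C7-Br5.

Which partner supplies the electrons? The substrate has given up charge at the transition state, and the fluorobenzyl bromide has taken up charge at the saddle point.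

The opening question remains, and it needs an energy.

OrbMol v2 (a neural network potential) supplied both geometries and energies.

Here values are gas-phase free energy (298 K and 1 atm, low modes after Grimme), measured from the separate molecules, save where noted.

What the step costs comes out as a 28.4 kcal/mol barrier. The barrier comes from a single initial conformer. The potential mimics ωB97M-V in def2-TZVPD.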